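A: The drawn ring of `O=[c:6]1[o:2][c:9](-c2ccccc2Cl)[n:1][s:7]1` has five atoms. C6 carries the carbonyl oxygen and stands between O2 and S7. C9 carries an aryl ring with a chlorine ortho to the point of attachment, and it stands between O2 and N1, while N1 is bonded to S7.

B: And which bonds go?

A: C9-O2 and S7-C6 break. C6 leaves with both its oxygens as carbon dioxide, and the rest becomes `[S-][N+]#Cc1ccccc1Cl`, drawn with a positive nitrogen and a negative sulfur.

B: What would one expect from these structures alone?

A: The forecaster reasoned that carbon dioxide would supply the driving force. It argued that the charge-separated sulfur fragment would cost nearly as much. The forecaster expected the electronic reaction energy to end slightly on the uphill side. It pictured C9-O2 stretching ahead of S7-C6. The forecaster inferred its barrier from the heating that such ring extrusions should need.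

B: How high is the climb?

A: Barriers are counted from the reactant at its lowest located minimum; unless something else is named they are given in electronic energy, in the gas phase, at ωB97M-V/def2-TZVP//B3LYP-D3(BJ)/def2-SVP. The calculation arrives at a barrier of 38.3 kcal/mol in electronic energy above the reactant at its lowest located minimum at ωB97M-V/def2-TZVP//B3LYP-D3(BJ)/def2-SVP in the gas phase. The blind forecast of 31.0 kcal/mol for the barrier in electronic energy above the reactant at its lowest located minimum at ωB97M-V/def2-TZVP//B3LYP-D3(BJ)/def2-SVP in the gas phase was 7.3 kcal/mol too low.

B: And the two products?

A: Carbon dioxide and the sulfur fragment come out with a 17.9 kcal/mol reaction energy in electronic energy between the separate, relaxed molecules of the two sides at ωB97M-V/def2-TZVP//B3LYP-D3(BJ)/def2-SVP in the gas phase. The blind forecast of 7.0 kcal/mol for the reaction energy in electronic energy between the separate, relaxed molecules of the two sides at ωB97M-V/def2-TZVP//B3LYP-D3(BJ)/def2-SVP in the gas phase was 10.9 kcal/mol too low.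

B: What does the count give from the minimum at the reactant end of the path?

A: That starting point gives a barrier of 38.3 kcal/mol in electronic energy above the minimum at the reactant end of the path at ωB97M-V/def2-TZVP//B3LYP-D3(BJ)/def2-SVP in the gas phase.

B: What do other levels give for the same saddle point?

A: On the geometries optimised at B3LYP-D3(BJ)/def2-SVP, the saddle point's and those of the minima on both sides, the barrier in electronic energy above the reactant at its lowest located minimum in the gas phase comes to 31.0 kcal/mol at B3LYP-D3(BJ)/def2-SVP, 38.5 kcal/mol at M06-2X/6-31G(d), 37.1 kcal/mol at PBE0-D3(BJ)/def2-SVP and 38.3 kcal/mol at ωB97M-V/def2-TZVP.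

B: How far does each move from the geometry's own level?

A: Set against B3LYP-D3(BJ)/def2-SVP, M06-2X/6-31G(d)//B3LYP-D3(BJ)/def2-SVP raises the barrier, counted from the reactant at its lowest located minimum, by 7.5 kcal/mol, both in electronic energy in the gas phase. Set against B3LYP-D3(BJ)/def2-SVP, PBE0-D3(BJ)/def2-SVP//B3LYP-D3(BJ)/def2-SVP raises the barrier, counted from the reactant at its lowest located minimum, by 6.0 kcal/mol, both in electronic energy in the gas phase.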